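What could the forecaster see? The drawn structures, the bonds that change, the level and the medium. What could it not see? Any number of the calculation.

The reader starts from the same drawing: `C=C/[CH:7]=[N+:2](\C)[CH2-:6].CO[C:4]#[C:8]C>>C=C[C@H:7]1[N:2](C)[CH2:6][C:8](C)=[C:4]1OC`. The step drawn here, read from left to right, is a 1,3-dipolar cycloaddition of an azomethine ylide to an alkyne. Partner A is `C=C/[CH:7]=[N+:2](/[CH2-:6])C`, which bears N2, C6 and C7, and partner B is `C[C:8]#[C:4]OC`, which bears C4 and C8.

What does the drawing settle? In partner A, N2 stands between C6, a methylene end, and C7, which bears the vinyl group, and N2 also carries a methyl group. In partner B, C4 bears the methoxy group and C8 bears a methyl group. Two bonds form, C7-C4 and C6-C8, and a ring of five atoms closes in the product. What does the drawing leave open? How high the barrier is, how long each forming bond is at the transition state, and how far along the path that point lies.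

The forecaster reasoned that C6 would hold the largest share of the negative charge and would be the more nucleophilic end. It expected the vinyl group to stabilise C7 and to leave that end less nucleophilic. It expected the methoxy group on C4 to push electron density onto C8. The forecaster concluded that C6-C8 should be the shorter forming bond at the transition state and that C7-C4 should be the longer one. With both bonds still long there, the forecaster judged that the transition state should be early. The forecaster reasoned that an electron-rich alkyne would be a poor partner for a nucleophilic ylide. It thought that the vinyl group would damp the reactivity of the ylide as well. It concluded that both points should keep the barrier up.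

What, then, has to be measured? Begin with the bond between the carbon with the vinyl group and the carbon with the methoxy group. The optimised structure has C7-C4 measuring 2.46 Å at the transition state. The forecast of 2.60 Å for C7-C4 came out 0.14 Å too long, which counts as a hit. Then the bond between the methylene end and the alkyne carbon with the methyl group: the saddle point has C6-C8 measuring 2.50 Å. The forecast of 2.20 Å for C6-C8 came out 0.30 Å too short. Set side by side, C7-C4 at the transition state, 2.46 Å, is shorter than C6-C8, 2.50 Å. Where do these two distances finish? Next come C7-C4 measuring 1.52 Å at the product end of the path and C6-C8 measuring 1.51 Å.

A distance is one measure, so how far have the bonds come by the saddle point? By bond order is meant the Wiberg bond order in the IAO basis, by charge the IAO charge, at B3LYP-D3(BJ)/def2-SVP. The forming bonds show a C7-C4 bond order of 0.18 at the transition state and a C6-C8 bond order of 0.19. What do the bonds inside the partners look like at that point? The calculation has a C7-N2 bond order of 1.28, a C4-C8 bond order of 2.48 and an N2-C6 bond order of 1.35. Counted as progress, C7-C4 has covered 18% of the way to its product bond order, and C6-C8 has covered 19% of the way to its product bond order. On average the two forming bonds stand at 19% of their change in bond order. The blind forecast that the transition state would be early holds: the transition state is early.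

How do the changes run along the path? Along the path the bonds change in one stage. Along the path C6-C8 and C7-C4 change together. C6-C8 and C7-C4 are about equally far along at the transition state. The path comes with a synchronicity of 0.97 at the transition state.

Which pair of frontier orbitals stands closer? The gap from the HOMO of partner B to the LUMO of partner A at B3LYP-D3(BJ)/def2-SVP, 5.3 eV, is smaller than the gap from the HOMO of partner A to the LUMO of partner B at B3LYP-D3(BJ)/def2-SVP, 5.6 eV.

Energies remain, and they need a stated convention: unless the sentence names something else, read every energy as electronic energy at ωB97M-V/def2-TZVP on geometries from B3LYP-D3(BJ)/def2-SVP in the gas phase and every barrier as measured from the complex of the two partners. What does the whole step yield? It comes with a reaction energy of -81.5 kcal/mol at ωB97M-V/def2-TZVP//B3LYP-D3(BJ)/def2-SVP in the gas phase, in electronic energy, between the minima at the two ends of the path. And the height of the climb, the question left open until now? Level after level on the same structures (the saddle point and the minima on both sides, from B3LYP-D3(BJ)/def2-SVP), the barrier in electronic energy above the complex of the two partners in the gas phase reads 8.8 kcal/mol at B3LYP-D3(BJ)/def2-SVP, 8.1 kcal/mol at B3LYP-D3(BJ)/6-31G(d), 10.1 kcal/mol at M06-2X/def2-TZVP, 10.7 kcal/mol at ωB97X-D/6-311+G(d,p) and 8.8 kcal/mol at ωB97M-V/def2-TZVP. The blind forecast of 12.0 kcal/mol for the barrier in electronic energy above the complex of the two partners at ωB97M-V/def2-TZVP//B3LYP-D3(BJ)/def2-SVP in the gas phase came out 3.2 kcal/mol too high.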